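`CC[CH:6]=[N+:8]=[N-:7].NC(=O)[CH:3]=[CH2:2]`

Notes to self on the ring of reacting atoms: at the saddle point C6, N8, N7, C3 and C2 form a ring of five atoms, with the amide carbonyl s-cis to the reacting C2-C3 double bond. The whole step is `CC[CH:6]=[N+:8]=[N-:7].NC(=O)[CH:3]=[CH2:2]>>CC[C@@H:6]1[N:8]=[N:7][C@H:3](C(N)=O)[CH2:2]1`.

Reading the partners as drawn. The reactant `CC[CH:6]=[N+:8]=[N-:7]` carries an ethyl group on C6, and C6 is joined to N8, which is joined to the terminal N7; N8 has the formal plus charge, N7 the formal minus. The reactant `NC(=O)[CH:3]=[CH2:2]` has the amide group on C3, and C2 is the methylene end of its double bond. Two bonds form: C6-C2 is a new bond between carbons, and N7-C3 is a new bond between nitrogen and the amide-bearing carbon. C6-N8 drops to a single bond, and C2-C3 drops to a single bond as well. The product `CC[C@H]1C[C@@H](C(N)=O)N=N1` is a five-membered heterocycle with no formal charges left, ethyl on one carbon next to nitrogen, amide on the other.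

All structures (saddle point plus the minima on both sides) were optimised at B3LYP-D3(BJ)/def2-SVP in the gas phase. Every other level is a single point on those structures. Convention for what comes next: energies are given in electronic energy at B3LYP-D3(BJ)/def2-SVP in the gas phase, unless something else is named, and a barrier is counted from the separated molecules.

Questions to keep in mind. How high is the barrier at the level of the geometries? How many kcal/mol does each other level put on it or take off it? What does each level say about the reaction energy?

Shifts come ahead of the barriers, taking the levels by name. For the single point with the Minnesota-type level: in electronic energy in the gas phase, the change from B3LYP-D3(BJ)/def2-SVP to M06-2X/6-31G(d)//B3LYP-D3(BJ)/def2-SVP raises the barrier, counted from the separated molecules, by 1.7 kcal/mol. Next come the three levels that share one range-separated method, basis set after basis set. In electronic energy in the gas phase, the change from B3LYP-D3(BJ)/def2-SVP to ωB97X-D/def2-SVP//B3LYP-D3(BJ)/def2-SVP raises the barrier, counted from the separated molecules, by 3.1 kcal/mol. In electronic energy in the gas phase, the change from B3LYP-D3(BJ)/def2-SVP to ωB97X-D/6-311+G(d,p)//B3LYP-D3(BJ)/def2-SVP raises the barrier, counted from the separated molecules, by 4.1 kcal/mol. In electronic energy in the gas phase, the change from B3LYP-D3(BJ)/def2-SVP to ωB97X-D/def2-TZVP//B3LYP-D3(BJ)/def2-SVP raises the barrier, counted from the separated molecules, by 6.0 kcal/mol.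

Now the barriers themselves, same order. The level of the geometries has a 1.1 kcal/mol barrier in electronic energy above the separated molecules at B3LYP-D3(BJ)/def2-SVP in the gas phase. Then comes a 2.8 kcal/mol barrier in electronic energy above the separated molecules at M06-2X/6-31G(d)//B3LYP-D3(BJ)/def2-SVP in the gas phase. The next single point yields a 4.2 kcal/mol barrier in electronic energy above the separated molecules at ωB97X-D/def2-SVP//B3LYP-D3(BJ)/def2-SVP in the gas phase. After it stands a 5.2 kcal/mol barrier in electronic energy above the separated molecules at ωB97X-D/6-311+G(d,p)//B3LYP-D3(BJ)/def2-SVP in the gas phase. The list closes with a 7.2 kcal/mol barrier in electronic energy above the separated molecules at ωB97X-D/def2-TZVP//B3LYP-D3(BJ)/def2-SVP in the gas phase.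

Reaction energies, kept apart from the barriers. The calculation finds a reaction energy in electronic energy between the separate, relaxed molecules of the two sides at B3LYP-D3(BJ)/def2-SVP in the gas phase that comes to -39.8 kcal/mol. The second entry is a reaction energy in electronic energy between the separate, relaxed molecules of the two sides at M06-2X/6-31G(d)//B3LYP-D3(BJ)/def2-SVP in the gas phase that comes to -48.7 kcal/mol. Third is a reaction energy in electronic energy between the separate, relaxed molecules of the two sides at ωB97X-D/def2-SVP//B3LYP-D3(BJ)/def2-SVP in the gas phase that comes to -46.9 kcal/mol. Fourth is a reaction energy in electronic energy between the separate, relaxed molecules of the two sides at ωB97X-D/6-311+G(d,p)//B3LYP-D3(BJ)/def2-SVP in the gas phase that comes to -44.3 kcal/mol. Fifth is a reaction energy in electronic energy between the separate, relaxed molecules of the two sides at ωB97X-D/def2-TZVP//B3LYP-D3(BJ)/def2-SVP in the gas phase that comes to -41.9 kcal/mol.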